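`Br[C:2]#[N+:8][O-:6].C[C:4](C1CC1)=[S:5]`

Five atoms make up the ring in which the bonds change, C2, N8 and O6 of one molecule and C4 and S5 of the other, in `Br[C:2]#[N+:8][O-:6].C[C:4](C1CC1)=[S:5]>>C[C@@:4]1(C2CC2)[O:6][N:8]=[C:2](Br)[S:5]1`. The step drawn here, read from left to right, is a 1,3-dipolar cycloaddition of a nitrile oxide to a thiocarbonyl group. C2 carries the bromine atom, and C4 carries the methyl and cyclopropyl groups. Two bonds form, C2-S5 and O6-C4, C2-N8 drops to a double bond, and S5-C4 drops to a single bond. How high is the saddle point of this step? How does that height read in each kind of energy, and from which starting point is it counted?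

Unless the sentence names something else, read every energy as electronic energy at ωB97M-V/def2-TZVP on geometries from B3LYP-D3(BJ)/def2-SVP in the gas phase and every barrier as measured from the separated molecules. The calculation gives a barrier of 3.9 kcal/mol at ωB97M-V/def2-TZVP//B3LYP-D3(BJ)/def2-SVP in the gas phase, in electronic energy, above the separated molecules. Zero-point energy enters next, with a barrier of 4.3 kcal/mol at ωB97M-V/def2-TZVP//B3LYP-D3(BJ)/def2-SVP in the gas phase, in electronic energy with zero-point energy, above the separated molecules. Enthalpy comes after it, with a barrier of 3.8 kcal/mol at ωB97M-V/def2-TZVP//B3LYP-D3(BJ)/def2-SVP in the gas phase, in enthalpy, above the separated molecules. The next kind of energy is the one that enters the rate constant of transition-state theory, the thermodynamic cost of bringing the reactants to the saddle point at a given temperature and pressure. The harmonic treatment brings a barrier of 16.0 kcal/mol at ωB97M-V/def2-TZVP//B3LYP-D3(BJ)/def2-SVP in the gas phase, in free energy (harmonic, 1 atm), above the separated molecules. Handling the low modes after Grimme yields a barrier of 16.2 kcal/mol at ωB97M-V/def2-TZVP//B3LYP-D3(BJ)/def2-SVP in the gas phase, in free energy (low modes after Grimme, 1 atm), above the separated molecules. A move of the standard state brings a barrier of 14.1 kcal/mol at ωB97M-V/def2-TZVP//B3LYP-D3(BJ)/def2-SVP in the gas phase, in free energy (harmonic, 1 M), above the separated molecules. With the low modes after Grimme, that standard state gives a barrier of 14.3 kcal/mol at ωB97M-V/def2-TZVP//B3LYP-D3(BJ)/def2-SVP in the gas phase, in free energy (low modes after Grimme, 1 M), above the separated molecules.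

So far every count has begun at the separated molecules. The two partners also meet in a complex, a minimum at the reactant end of the path and a starting point of its own. What barrier belongs to that zero? In electronic energy, the computed saddle point has a barrier of 9.8 kcal/mol at ωB97M-V/def2-TZVP//B3LYP-D3(BJ)/def2-SVP in the gas phase, in electronic energy, above the complex of the two partners. Free energy from the same minimum yields a barrier of 11.5 kcal/mol at ωB97M-V/def2-TZVP//B3LYP-D3(BJ)/def2-SVP in the gas phase, in free energy (harmonic, 1 M), above the complex of the two partners.

The path ends in a -45.0 kcal/mol reaction energy at ωB97M-V/def2-TZVP//B3LYP-D3(BJ)/def2-SVP in the gas phase, in electronic energy, between the minima at the two ends of the path. The same path carries a -34.6 kcal/mol reaction energy at B3LYP-D3(BJ)/def2-SVP in the gas phase, in electronic energy, between the minima at the two ends of the path.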